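In `CO[CH:6]=[C:3]=O.COC(=O)OC[CH:5]=[O:8]>>COC(=O)OC[C@@H:5]1[C@H:6](OC)[C:3](=O)[O:8]1`, C6 carries a methoxy group and one hydrogen and is doubly bonded to C3, which is in turn doubly bonded to its own oxygen. C5 carries one hydrogen and a methylene group, whose oxygen belongs to a methyl carbonate, and it is doubly bonded to O8. The step drawn here, read from left to right, is a [2+2] cycloaddition of a ketene with a carbonyl compound to a beta-lactone. Two bonds form, C6-C5 and C3-O8. C6-C3 drops to a single bond, and C5-O8 drops to a single bond. The product holds a four-membered ring.

What has to be known before anyone quotes a barrier for this step? Which energy, counted from where, and by which method? What follows is electronic energy at ωB97M-V/def2-TZVP on geometries from B3LYP-D3(BJ)/def2-SVP in the gas phase wherever nothing else is named, with each barrier counted from the separated molecules. How high, then, is the saddle point? The calculation finds a 13.4 kcal/mol barrier in electronic energy above the separated molecules at ωB97M-V/def2-TZVP//B3LYP-D3(BJ)/def2-SVP in the gas phase.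

Is that the one number to carry away? It leaves out the vibrations, so each further kind of energy has to be checked in turn. What does zero-point energy do? Here the step has a 15.2 kcal/mol barrier in electronic energy with zero-point energy above the separated molecules at ωB97M-V/def2-TZVP//B3LYP-D3(BJ)/def2-SVP in the gas phase. Enthalpy is the next kind to ask about. For it the saddle point stands at a 14.6 kcal/mol barrier in enthalpy above the separated molecules at ωB97M-V/def2-TZVP//B3LYP-D3(BJ)/def2-SVP in the gas phase. Free energy comes next, with every vibration treated as harmonic. The step now shows a 28.2 kcal/mol barrier in free energy (harmonic, 1 atm) above the separated molecules at ωB97M-V/def2-TZVP//B3LYP-D3(BJ)/def2-SVP in the gas phase.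

Are the soft vibrations safe in that treatment? The treatment of low modes after Grimme gives each vibration an entropy between that of a harmonic oscillator and that of a free rotor, the closer to the rotor the softer the vibration, while zero-point energy and enthalpy stay harmonic. With it the calculation returns a 29.0 kcal/mol barrier in free energy (low modes after Grimme, 1 atm) above the separated molecules at ωB97M-V/def2-TZVP//B3LYP-D3(BJ)/def2-SVP in the gas phase.

One choice among these kinds remains: the standard state. For the harmonic case the step has a 26.3 kcal/mol barrier in free energy (harmonic, 1 M) above the separated molecules at ωB97M-V/def2-TZVP//B3LYP-D3(BJ)/def2-SVP in the gas phase. The low-mode case comes to a 27.1 kcal/mol barrier in free energy (low modes after Grimme, 1 M) above the separated molecules at ωB97M-V/def2-TZVP//B3LYP-D3(BJ)/def2-SVP in the gas phase.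

Does the method matter as well? Keep the geometries and exchange the method. With the saddle point and the minima on both sides kept as optimised at B3LYP-D3(BJ)/def2-SVP, the barrier in electronic energy above the separated molecules in the gas phase comes to 6.7 kcal/mol at B3LYP-D3(BJ)/def2-SVP, 12.1 kcal/mol at B3LYP/6-31G(d), 14.3 kcal/mol at M06-2X/6-311+G(d,p) and 13.4 kcal/mol at ωB97M-V/def2-TZVP. Each shift can also be read alone. In electronic energy in the gas phase, the change from B3LYP-D3(BJ)/def2-SVP to B3LYP/6-31G(d)//B3LYP-D3(BJ)/def2-SVP raises the barrier, counted from the separated molecules, by 5.4 kcal/mol. In the same comparison, in electronic energy in the gas phase, the change from B3LYP-D3(BJ)/def2-SVP to M06-2X/6-311+G(d,p)//B3LYP-D3(BJ)/def2-SVP raises the barrier, counted from the separated molecules, by 7.6 kcal/mol.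

Where does the step lead? For `COC(=O)OC[C@H]1OC(=O)[C@H]1OC`, the calculation arrives at a reaction energy in electronic energy between the minima at the two ends of the path at ωB97M-V/def2-TZVP//B3LYP-D3(BJ)/def2-SVP in the gas phase that comes to -35.2 kcal/mol. The optimisation's own energies yield a reaction energy in electronic energy between the minima at the two ends of the path at B3LYP-D3(BJ)/def2-SVP in the gas phase that comes to -32.5 kcal/mol.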